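Take `C[CH2:8][CH:4]=O.N/[CH:6]=[CH:3]\N>>C[CH2:8][CH:3](N)[CH:6](N)[CH:4]=O`: the bonds to make are C8-C3 and C4-C6, and the bond to break is C8-C4. What is called its class here: steps of two public data sets, computed anew, whose bonds form, break and change in order between the same elements and in the same pattern as this one's.

One molecule, `C[CH2:8][CH:4]=O`, is propanal. C4 is its carbonyl carbon, carrying the oxygen and one hydrogen, and C8 is the methylene carbon joined to it, carrying a methyl group and two hydrogens. The other molecule, `N/[CH:6]=[CH:3]\N`, is an ethene with an amino group on each carbon: C3 and C6 are joined by the double bond, and each carries one amino group and one hydrogen. Neither molecule has a ring as drawn, and neither bears a charge.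

All four reacting atoms are carbons, and two of them, C3 and C6, carry nitrogen. Cutting C8-C4 parts the ethyl group from the formyl group. In the same step, C8 takes C3 as a new neighbour, C4 takes C6, and C3-C6 drops to a single bond. The carbon-oxygen double bond at C4 stands unchanged as drawn, and neither nitrogen has a bond that changes. At the saddle point the reacting atoms form a ring of four atoms: C8, C3, C6 and C4.

The product, `C[CH2:8][CH:3](N)[CH:6](N)[CH:4]=O`, is an open-chain diamino aldehyde whose new bonds are C8-C3 and C4-C6. C3 now bears the ethyl group, and C6 now bears the formyl group.

On geometries from B3LYP-D3(BJ)/def2-SVP throughout: electronic energies in the gas phase, with barriers from the separated molecules. From B3LYP/def2-SVP to B3LYP-D3(BJ)/def2-SVP this step's barrier goes from 49.2 kcal/mol to 41.7 kcal/mol: by -7.5 kcal/mol. The 189 steps of its class computed alike show -7.1 kcal/mol in the median for that change, eight of ten between -8.6 kcal/mol and -5.6 kcal/mol: this step lies inside that span. The barrier at B3LYP/def2-SVP with the class's median added came within 1.5 kcal/mol of the barrier at B3LYP-D3(BJ)/def2-SVP in eight of ten or more of these steps: allow for as much on a next step of the class. This step's own sum, 42.1 kcal/mol, misses its barrier at B3LYP-D3(BJ)/def2-SVP by 0.4 kcal/mol: within the allowance; without the median added the miss is 7.5 kcal/mol; this step is one of the 189 steps counted.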